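Which bonds have to be made and broken in `O=[c:5]1[o:4][n:7][c:1](-[c:8]2cccc(-c3cc(F)cc(F)c3)c2)[o:3]1>>O=[C:5]=[O:4].Fc1cc(F)cc(-c2ccc[c:8]([N:7]=[C:1]=[O:3])c2)c1`?

The step drawn here, read from left to right, is a loss of carbon dioxide from a dioxazolone to an isocyanate (the Lossen type).

C8-N7 forms, and three bonds break: C8-C1, N7-O4 and C5-O3. Two further bonds change their order in the same step. C1-O3 rises to a double bond. O4-C5 rises to a double bond as well.

Now place these atoms in the reactant, a single neutral molecule with three rings. Its five-membered ring holds, in order, C5, O4, N7, C1 and O3, with O3 bonded back to C5. C5 is a carbonyl carbon: it bears an oxygen outside the ring, an atom without a label, and it is bonded to both ring oxygens, O3 and O4. N7 carries no substituent. It has a single bond to O4 and a double bond to C1, so the ring holds one oxygen-nitrogen single bond. C1 has three neighbours: N7, O3 and C8. C8 is a carbon of a benzene ring and stands outside the five-membered ring. At the position meta to C8, that benzene ring carries a second benzene ring, and this second ring bears two fluorine atoms, each meta to the bond that joins the two benzene rings.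

On the right, the five-membered ring is gone. What is new is an isocyanate group on the benzene ring, with N7 doubly bonded to C1 and C1 doubly bonded to O3. Beside it stands carbon dioxide, in which C5 bears O4 and the unlabelled oxygen, each by a double bond.

B3LYP-D3(BJ)/def2-SVP for energies, geometries and harmonic frequencies alike, an ideal gas at 298.15 K and 1 atm; in this class one molecule passes through the saddle point, and barriers count from the reactant at its lowest located minimum. A Gibbs free energy of activation adds to the electronic barrier the changes in zero-point energy, thermal enthalpy and, times minus the temperature, entropy. In electronic energy 42.3 kcal/mol, in free energy 37.6 kcal/mol: this reaction's correction comes to -4.7 kcal/mol. By itself the entropy term is -2.2 kcal/mol: on one molecule's way to the saddle point, translation and nearly all rotation stay as they were. 233 reactions counted for the class: a median correction of -4.2 kcal/mol, four in five between -4.8 kcal/mol and -3.7 kcal/mol; here it lies inside that range. Among these reactions a correction of -4.2 kcal/mol brought the electronic barrier to the one in free energy, within a margin of 0.6 kcal/mol, in at least four cases in five. Here: 42.3 kcal/mol less 4.2 kcal/mol leaves 38.1 kcal/mol, against 37.6 kcal/mol computed: 0.5 kcal/mol apart, inside the margin.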